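The starting material `C/[CH:2]=[CH:5]/COC/[CH:8]=[CH:7]/[CH:3]=[CH2:9]` is an open chain that carries two reacting units. One is a butadiene unit running C9, C3, C7, C8, with C9 as its unsubstituted methylene end. The other is the double bond C2-C5, whose carbon C2 bears a methyl group. A chain of three atoms, a methylene group, an oxygen and a second methylene group, joins C8 to C5. In the product `C[C@@H:2]1[CH2:9][CH:3]=[CH:7][C@H:8]2COC[C@H:5]21` two new sigma bonds are drawn. C9-C2 forms between the free end of the butadiene unit and the methyl-bearing carbon. C8-C5 forms between the two carbons that hold the linking chain, so a five-membered ring containing the oxygen is closed, sharing one edge with a new six-membered carbon ring. Within the former butadiene unit, C9-C3 drops to a single bond, C7-C8 drops to a single bond, and C3-C7 rises to a double bond. C2-C5 drops to a single bond as well. The shape of the transition state is cis.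

From the structures alone, a forecaster reasoned as follows. The forecaster thought that the short chain would keep C8 and C5 close from the outset, so that C8-C5 should change before C9-C2. It reasoned that C9-C2 would trail, since it joins an end without electronic help to a carbon bearing a methyl group. The forecaster pictured a pericyclic cycloaddition through a single transition state, and it expected no intermediate and a path in one stage. The forecaster argued that neither partner carries an activating group, so the climb should be that of an unactivated intramolecular ring closure. The forecaster assumed that the butadiene unit would have to flatten and the chain to arrange itself while the new bonds were only partly made, and it guessed a central transition state.

Two conventions are needed to follow the path: the level is B3LYP-D3(BJ)/def2-SVP in the gas phase and the energies are given in electronic energy, unless something else is named; a barrier is counted from the minimum at the reactant end of the path. In addition, charges are IAO charges and bond orders are Wiberg bond orders in the IAO basis. The place to look near the reactant end is the pair of gaps between the carbons that are to be joined: at 4% of the stretch of the path in which the bonds change the electronic energy at B3LYP-D3(BJ)/def2-SVP in the gas phase is 10.6 kcal/mol above the minimum at the reactant end of the path, with C9-C2 at 2.71 Å (bond order 0.06), C8-C5 at 2.63 Å (0.06). The next thing to examine is the same two contacts close to the top of the profile, where at 51% of that stretch the energy is 19.5 kcal/mol, with C9-C2 at 2.17 Å (bond order 0.47), C8-C5 at 2.21 Å (0.42). For the location of the saddle point itself, the transition state comes at 44% of the stretch of the path in which the bonds change. With regard to that location, the blind forecast that the transition state would be central does not hold: judged by how far the bond changes have come, the transition state is early. How do the two new bonds compare there? In the optimised saddle point C9-C2 and C8-C5 are about equally far along at the transition state. Further along, C9-C2 is half changed at 53% of the stretch of the path in which the bonds change, and C8-C5 is half changed at 55% of that stretch. On the sequence of the two closures, the blind forecast that C8-C5 would change before C9-C2 along the path stays open: the calculation does not settle it. The forecast that the path would run in one stage holds: the path runs in one stage. What remains is the height of the climb. The path's own profile yields a barrier in electronic energy above the minimum at the reactant end of the path at B3LYP-D3(BJ)/def2-SVP in the gas phase that comes to 20.3 kcal/mol. A single-point energy on the same geometries gives a barrier in electronic energy above the minimum at the reactant end of the path at ωB97M-V/def2-TZVP//B3LYP-D3(BJ)/def2-SVP in the gas phase that comes to 24.8 kcal/mol. As to the height, the blind forecast of 26.0 kcal/mol for the barrier in electronic energy above the minimum at the reactant end of the path at B3LYP-D3(BJ)/def2-SVP in the gas phase came out 5.7 kcal/mol too high.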